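The reactant `C[C:3]1([C-:8]=[NH2+:9])[NH:7][C:6]1(C)[NH2:1]` is a three-membered ring made of C3, N7 and C6. C6 carries a methyl group and the amino nitrogen N1. C3 carries a methyl group and the side chain that begins at C8, a carbon drawn with a negative formal charge and a double bond to N9, which is drawn with the positive charge. The product `[H]/[N:7]=[C:6](\C)[C:3](C)=[C:8]([NH2:1])[NH2:9]` is an open chain with no formal charges. In it C8 holds both amino groups, N1 and N9, and C6 is an imine carbon.

Reading the two drawings against each other gives the changes. C8-N1 forms and C6-N1 breaks, so the amino group moves from the ring carbon to the side-chain carbon. C3-N7 breaks, which opens the small ring. C8-N9 drops to a single bond, C8-C3 rises to a double bond, and C6-N7 rises to a double bond. At the saddle point the reacting atoms form a ring of five atoms.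

The saddle point and the minima on both sides of it were optimised at B3LYP-D3(BJ)/def2-SVP, and every other level here is a single point on those structures. How high is the barrier at the geometry's own level, and how large is the reaction energy? By how much does each number move when the level is changed? As a convention for what comes next, energies are given in electronic energy at B3LYP-D3(BJ)/def2-SVP in the gas phase, unless something else is named, and a barrier is counted from the minimum at the reactant end of the path. For the climb the calculation gives a barrier in electronic energy above the minimum at the reactant end of the path at B3LYP-D3(BJ)/def2-SVP in the gas phase that comes to 33.1 kcal/mol. For the whole step it gives a reaction energy of -53.9 kcal/mol in electronic energy between the minima at the two ends of the path at B3LYP-D3(BJ)/def2-SVP in the gas phase.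

The nearest level by name leaves out the dispersion term and keeps the basis set. Here the calculation gives a barrier in electronic energy above the minimum at the reactant end of the path at B3LYP/def2-SVP//B3LYP-D3(BJ)/def2-SVP in the gas phase that comes to 33.2 kcal/mol, with a reaction energy of -53.8 kcal/mol in electronic energy between the minima at the two ends of the path at B3LYP/def2-SVP//B3LYP-D3(BJ)/def2-SVP in the gas phase. On the role of that term, at B3LYP-D3(BJ)/def2-SVP, in electronic energy, the D3(BJ) dispersion term moves the barrier, counted from the minimum at the reactant end of the path, by 0.1 kcal/mol, which counts as about the same.

The remaining level differs in both parts of its name. For the climb the calculation gives a barrier in electronic energy above the minimum at the reactant end of the path at ωB97M-V/def2-TZVP//B3LYP-D3(BJ)/def2-SVP in the gas phase that comes to 37.9 kcal/mol. The accompanying value for the step is a reaction energy of -47.8 kcal/mol in electronic energy between the minima at the two ends of the path at ωB97M-V/def2-TZVP//B3LYP-D3(BJ)/def2-SVP in the gas phase. For this one saddle point, going from B3LYP-D3(BJ)/def2-SVP to ωB97M-V/def2-TZVP//B3LYP-D3(BJ)/def2-SVP, in electronic energy in the gas phase, raises the barrier, counted from the minimum at the reactant end of the path, by 4.8 kcal/mol.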